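`CC(=O)[C:8](C)=[N+:1]=[N-:9].CCN(C)[C:3]#[N:2]`

Take nothing on trust, and begin with what the drawing itself allows. C8 carries a methyl group and an acetyl group, and it is doubly bonded to N1, which is doubly bonded in turn to the terminal N9. N1 bears the formal positive charge, N9 the negative one. In the other molecule C3 carries a nitrogen that holds an ethyl and a methyl group, and C3 is triply bonded to N2, which carries nothing else. The reaction as drawn is `CC(=O)[C:8](C)=[N+:1]=[N-:9].CCN(C)[C:3]#[N:2]>>CCN(C)[C:3]1=[N:2][N:9]=[N:1][C@:8]1(C)C(C)=O`.

The step drawn here, read from left to right, is a 1,3-dipolar cycloaddition of a diazo compound to a cyano group.

Now read the two sides against each other. Two bonds form, C8-C3 and N9-N2. C8-N1 drops to a single bond. C3-N2 is drawn triple on the left and double on the right. N1 takes no new partner and stays between C8 and N9. The acetyl group and the methyl group remain on C8, and the nitrogen with its ethyl and methyl groups remains on C3, all of them outside the new ring. The molecule on the right holds a ring of five atoms and shows no formal charges.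

Before a single number is trusted, the terms must be plain: the level is B3LYP-D3(BJ)/def2-SVP in the gas phase, the energies are given in electronic energy and a barrier is counted from the complex of the two partners, unless something else is named. As for the bonds, the bond orders are of Wiberg's kind, in the IAO basis. Along the path the bonds change in one stage.

The drawing shows two ends and nothing between them. How far apart do C8 and C3 stand, and N9 and N2, at a point on the climb? Once 24% of the stretch of the path in which the bonds change lies behind, the electronic energy at B3LYP-D3(BJ)/def2-SVP in the gas phase has come to 27.1 kcal/mol above the complex of the two partners; C8-C3 measures 2.35 Å (bond order 0.18), N9-N2 measures 2.25 Å (0.16).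

Where on this stretch does the transition state lie? The transition state is reached at 42% of the stretch of the path in which the bonds change. Is that place early or late, judged by the bonds themselves? At the transition state the two forming bonds stand, on average, at 35% of their change in bond order; under 40% counts as early and over 60% as late, so it is early; the per cent of the stretch measures something else, the place on the way. How high does it stand? The calculation gives a barrier of 30.7 kcal/mol in electronic energy above the complex of the two partners at B3LYP-D3(BJ)/def2-SVP in the gas phase. Beside it stands a barrier of 32.1 kcal/mol in electronic energy above the complex of the two partners at ωB97M-V/def2-TZVP//B3LYP-D3(BJ)/def2-SVP in the gas phase.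

What have C8-C3 and N9-N2 come to on the other side of the transition state? Once 49% of the stretch of the path in which the bonds change lies behind, the electronic energy at B3LYP-D3(BJ)/def2-SVP in the gas phase has come to 30.0 kcal/mol above the complex of the two partners; C8-C3 measures 2.05 Å (bond order 0.47), N9-N2 measures 2.03 Å (0.44). From the point at 49% of that stretch the energy has 37.6 kcal/mol yet to fall to the minimum at the product end of the path. The calculation finds a reaction energy of -7.6 kcal/mol in electronic energy between the minima at the two ends of the path at B3LYP-D3(BJ)/def2-SVP in the gas phase.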